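The methoxy member: `C[C:6]#[N+:8][O-:9].CO[C:5]1=[CH:1]CCC1=O>>CO[C@@:5]12C(=O)CC[C@@H:1]1[C:6](C)=[N:8][O:9]2`. The bromo member: `C[C:6]#[N+:8][O-:9].O=C1CC[CH:1]=[C:5]1Br>>C[C:6]1=[N:8][O:9][C@@:5]2(Br)C(=O)CC[C@@H:1]12`. Read from left to right, both reactions drawn here are of one class: each is a 1,3-dipolar cycloaddition of a nitrile oxide to an alkene.

Both members use the same nitrile oxide, a chain of C6, N8 and O9 with a methyl group on C6, a positive formal charge on N8 and a negative formal charge on O9. Both alkene partners are cyclopentenones: a five-membered carbon ring holds a ketone and the double bond C1-C5. C5 is bonded directly to the carbonyl carbon, and C1 carries a hydrogen and is bonded to a ring methylene. In both members two bonds form, C6-C1 and O9-C5, and no bond breaks as drawn. C6-N8 is a triple bond in the nitrile oxide and a double bond in the product, and C1-C5 drops to a single bond. The one group that differs stands on C5: a methoxy group, bonded through its oxygen, in the methoxy member and a bromine atom in the bromo member. This group sits directly on a reacting atom, the atom that receives O9. Each product is a bicycle, an isoxazoline ring of O9, N8, C6, C1 and C5 fused along C1-C5 to a cyclopentanone. In the product, C5 is a ring-fusion carbon bonded to O9, C1, the carbonyl carbon and the varied group; C1 is the other ring-fusion carbon and keeps its hydrogen.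

The kind of energy and the medium stay the same throughout: electronic energy, in the gas phase; either member's barrier starts from the separated molecules; two barriers that lie 1.0 kcal/mol or less apart count as too close to call; each structure is the one optimised at B3LYP-D3(BJ)/def2-SVP, whatever the level of its energy. At B3LYP-D3(BJ)/def2-SVP the calculation gives 5.4 kcal/mol for the methoxy member and 9.4 kcal/mol for the bromo member, a gap of 4.0 kcal/mol with the methoxy member as the lower. At B3LYP-D3(BJ)/def2-TZVP one finds a barrier of 9.8 kcal/mol for the methoxy member and of 12.6 kcal/mol for the bromo member; the gap is 2.8 kcal/mol, and the lower barrier is the methoxy member's. Between B3LYP-D3(BJ)/def2-SVP and B3LYP-D3(BJ)/def2-TZVP the two barriers move by +4.4 kcal/mol (the methoxy member) and +3.2 kcal/mol (the bromo member): the gap (the bromo member's barrier less the methoxy member's) goes from +4.0 kcal/mol to +2.8 kcal/mol and so moves by 1.2 kcal/mol. Across 781 counted pairs of 884 reactions in this class, the sizes of the moves have these medians: 2.8 kcal/mol for a barrier, 0.3 kcal/mol for a gap; for eight of ten gaps the move is 0.7 kcal/mol or less; of the 445 pairs whose gap is called at B3LYP-D3(BJ)/def2-SVP, the order is kept at B3LYP-D3(BJ)/def2-TZVP by 378, turned round by none and too close to call for 67; this pair is one of those counted. With a further pair of the class in view, take the gap at B3LYP-D3(BJ)/def2-SVP as the estimate of the gap at B3LYP-D3(BJ)/def2-TZVP, usually to within 0.7 kcal/mol; the barriers themselves move at least twice as far: 2.8 kcal/mol in the median against 0.3 kcal/mol; these numbers are on the change of level alone, not on how true either level is. The gap of this pair moves by 1.2 kcal/mol, which lies beyond the 0.7 kcal/mol of eight in ten; and the order stands: the lower barrier is the methoxy member's at B3LYP-D3(BJ)/def2-SVP and at B3LYP-D3(BJ)/def2-TZVP.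

How often such an estimate holds was counted on some computed cases of the class; for further cases it may hold less often.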